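Let us begin with what the forecaster could see: the two structures, the bonds that change, the level, the medium and the question. It saw no number of the calculation, neither an energy nor a distance. So we draw the same picture on the board and read it the same way.

The step, from left to right, is `C/[CH:2]=[CH:8]/CC#N.Fc1c(F)c(F)c([C:3](=[O:6])[O:7][OH:5])c(F)c1F>>C[C@@H:2]1[C@@H:8](CC#N)[O:5]1.Fc1c(F)c(F)c([C:3]([OH:6])=[O:7])c(F)c1F`.

The step drawn here, read from left to right, is an epoxidation of an alkene by a peracid (the Prilezhaev reaction).

Partner A is `C/[CH:2]=[CH:8]/CC#N`, which bears C2 and C8, and partner B is `[O:6]=[C:3]([O:7][OH:5])c1c(F)c(F)c(F)c(F)c1F`, which bears C3, O5, O6, O7 and H5.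

Let us read the drawing. C2 carries the methyl group, C8 carries the cyanomethyl group, and the two are joined by the double bond. On the other molecule, O5 is the outer oxygen of the peroxide chain and holds H5, O7 links O5 to C3, and O6 is the carbonyl oxygen on C3. Five fluorines stand on the ring. Three bonds form, namely C2-O5, C8-O5 and H5-O6, and two break, namely O5-O7 and O5-H5. C3-O7 rises to a double bond, C3-O6 drops to a single bond, and so does C2-C8. The product on the right holds a three-membered ring.

Now the forecaster's reasoning. The forecaster reasoned that the methyl group should help the alkene. It thought that the cyano group should hurt only moderately, being one carbon removed. The forecaster judged that the fluorinated ring would matter more than either. It argued that the ring would weaken the peroxide bond and make the acid a better leaving group. The barrier was expected to fall below that of an aryl peracid without fluorines. For the saddle point, the peroxide bond should be only moderately stretched. The proton would have moved only slightly off O5. The forecaster concluded that the transition state would be early.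

Let us go to the calculation. From one end to the other, the path runs in one stage.

We look at the peroxide bond and find O5-O7 measuring 1.43 Å at the reactant end of the path and O5-O7 measuring 1.82 Å at the transition state. The forecast of 1.85 Å for O5-O7 came out 0.03 Å too long, which counts as a hit.

Now the proton on O5, with O5-H5 measuring 0.99 Å at the reactant end of the path and O5-H5 measuring 1.01 Å at the transition state. The forecast of 1.08 Å for O5-H5 came out 0.07 Å too long, which counts as a hit.

On its way to the carbonyl oxygen, H5-O6 at the transition state, 1.64 Å, is longer than O5-H5, 1.01 Å. At the other end of the path we reach H5-O6 measuring 1.00 Å at the product end of the path.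

We turn to the alkene, where C8-O5 at the transition state, 2.06 Å, is shorter than C2-O5, 2.14 Å. The product ring carries C2-O5 measuring 1.45 Å at the product end of the path and C8-O5 measuring 1.43 Å.

Distances alone leave us guessing at how far each bond has come, so we add a second scale. Bond orders are Wiberg bond orders in the IAO basis and charges are IAO charges, at B3LYP-D3(BJ)/def2-SVP.

The bond order of C2-O5 at the transition state, 0.26, and that of C8-O5, 0.31, are about the same. The bond order of O5-O7 at the transition state, 0.52, is smaller than that of O5-H5, 0.72. The remaining bonds on the board stand at C2-C8 with a bond order of 1.51 at the transition state, O7-C3 with a bond order of 1.31 and C3-O6 with a bond order of 1.59.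

How far has each bond come? On the alkene side, C2-O5 has made 29% of its change in bond order, and C8-O5 has made 33% of its change in bond order. For the peroxide chain, O5-O7 has made 46% of its change in bond order, and O5-H5 has made 9% of its change in bond order. At the carbonyl oxygen, H5-O6 has made 14% of its change in bond order. Over the whole set, the several forming and breaking bonds have made 26% of their change in bond order on average. The blind forecast that the transition state would be early holds: the saddle point is early.

What about the electrons? Partner A has given up 0.34 e of charge at the transition state, and partner B has taken up 0.34 e of charge at the transition state. On the peroxide chain, O7 goes from -0.14 e on O7 at the reactant end of the path to -0.32 e on O7 at the transition state.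

Energies come next on the board. The setting, unless another is named: electronic energy, ωB97M-V/def2-TZVP//B3LYP-D3(BJ)/def2-SVP, the gas phase, with a barrier measured from the separated molecules.

Let us take the frontier orbitals of the two partners. The gap from the HOMO of partner B to the LUMO of partner A at B3LYP-D3(BJ)/def2-SVP, 7.5 eV, is larger than the gap from the HOMO of partner A to the LUMO of partner B at B3LYP-D3(BJ)/def2-SVP, 5.0 eV.

What does the climb cost each partner, and what comes back from their contact? The 2.0 kcal/mol of electronic energy to distort partner A, the 25.6 kcal/mol of electronic energy to distort partner B and the electronic interaction energy of -17.9 kcal/mol between them add up to the barrier of 9.7 kcal/mol in electronic energy above the separated molecules at B3LYP-D3(BJ)/def2-SVP in the gas phase.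

For the whole step, the calculation arrives at a reaction energy that comes to -52.7 kcal/mol between the separate, relaxed molecules of the two sides, in electronic energy at ωB97M-V/def2-TZVP//B3LYP-D3(BJ)/def2-SVP in the gas phase.

That leaves the height of the climb itself, which we now write out across the levels.

Keeping the structures of the saddle point and of the minima on both sides as B3LYP-D3(BJ)/def2-SVP gave them, the barrier in electronic energy above the separated molecules in the gas phase is 9.7 kcal/mol at B3LYP-D3(BJ)/def2-SVP, 10.9 kcal/mol at B3LYP-D3(BJ)/def2-TZVP, 22.7 kcal/mol at M06-2X/6-31G(d), 20.5 kcal/mol at ωB97X-D/def2-TZVP and 20.6 kcal/mol at ωB97M-V/def2-TZVP.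

The blind forecast of 14.5 kcal/mol for the barrier in electronic energy above the separated molecules at ωB97M-V/def2-TZVP//B3LYP-D3(BJ)/def2-SVP in the gas phase came out 6.1 kcal/mol too low.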